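The bonds to be made and broken stand in `C[Si](C)(C)CC[C:3]#[CH:7].C[S:6][OH:8]>>C[Si](C)(C)CC/[CH:3]=[CH:7]/[S@:6](C)=[O:8]`: C3-H8 and C7-S6 form, and O8-H8 breaks. As drawn, from left to right, this step is a syn addition of a sulfenic acid to an alkyne over five centres, giving the vinyl sulfoxide. The alkyne is terminal: C7 carries one hydrogen, and C3 carries a chain of two methylene groups that ends in a trimethylsilyl group. In the sulfenic acid, S6 bears a methyl group and O8, and O8 bears H8 as its only other neighbour. The acid's hydrogen and sulfur go to different alkyne carbons: H8 goes to C3, the internal carbon, and S6 goes to C7, the terminal one. C3-C7, a triple bond in the alkyne, is a double bond in the product. New in the product are the vinyl hydrogen (the former H8) on C3 and the sulfoxide sulfur S6 on C7, which bears the methyl group and a doubly bonded O8 and is drawn as a single stereocentre. The silylethyl chain and S6 stand trans across the new double bond. Barriers from the separated molecules, in electronic energy, in the gas phase, on geometries optimised at B3LYP-D3(BJ)/def2-SVP. At B3LYP-D3(BJ)/def2-SVP this step's barrier is 8.4 kcal/mol, at ωB97M-V/def2-TZVP 15.5 kcal/mol: a move by +7.1 kcal/mol. In its class 338 steps are computed alike, median move +6.1 kcal/mol; eight of ten moves range from +5.4 kcal/mol to +6.8 kcal/mol: this step lies over the upper end of that span. On a next step computed alike the B3LYP-D3(BJ)/def2-SVP barrier and the class's median together estimate the barrier that ωB97M-V/def2-TZVP would give, allowance 0.7 kcal/mol: eight of ten or more of the steps counted came within the allowance. If nothing is added, this step's barrier at B3LYP-D3(BJ)/def2-SVP is 7.1 kcal/mol off the one at ωB97M-V/def2-TZVP; the sum with the median, 14.5 kcal/mol, is 1.0 kcal/mol off, outside the allowance. This step is itself among the 338 steps counted.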